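Every bond and both ring stereocentres stay the same on the two sides of this step, and one drawing serves for both ends: `n1cc(c[nH]1)-c1cc2n(CCC(=O)N(CC)C3CCCCC3)[c:2](nc2cc1)[C@H:7]1[CH2:8][CH2:5][C@H:3]([CH2:1]C)[CH2:6][CH2:4]1`.

Structures and energies are those of the neural network potential OrbMol v2.

The core is a benzimidazole. Its benzene ring carries a pyrazole, and one of its ring nitrogens carries a chain of two methylene groups ending in an amide, whose nitrogen holds an ethyl group and a cyclohexyl ring.

The motion is a cyclohexane ring moving out of its chair.

That ring is C7-C8-C5-C3-C6-C4, all carbon, and it is the one on C2 of the benzimidazole, not the cyclohexyl ring on the amide. C7 bears the benzimidazole through the bond C7-C2. C3, at the opposite corner, bears an ethyl group through C3-C1. The remaining ring atoms, C8, C5, C6 and C4, are plain methylene groups with nothing attached. In this step the ring carbons fold, and the groups on C7 and C3 ride along.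

The drawing leaves several things open. How do the groups on C7 and C3 sit in the starting ring? What shapes does the ring take at the two ends? How deep is its pucker along the way? What does the climb cost, and where does it end?

The chair is the one in which C2 on C7 is equatorial and C1 on C3 is equatorial. The ring begins as a chair and ends as a twist-boat. In the chair the total pucker of the ring is 0.58 Å, at the saddle point 0.61 Å, in the twist-boat 0.76 Å.

Gas-phase electronic energy is meant, measured from the starting minimum.

Leaving the chair, the ring climbs a 12.8 kcal/mol barrier.

The path started from a single starting conformer.

The end lies 6.8 kcal/mol above the start.

The potential approximates ωB97M-V in def2-TZVPD.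

The twist-boat then faces a barrier of 6.0 kcal/mol for the way back.

The step stops short of the other chair, which was not computed.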